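A: Start with the acyl azide `COc1cccc(-c2ccc[c:1]([C:4](=O)[N:5]=[N+:7]=[N-:9])c2)c1`. C1 is a carbon of a benzene ring, and it carries the carbonyl carbon C4. C4 bears the carbonyl oxygen and N5, the inner nitrogen of the azide chain N5, N7, N9.

B: And what stands next to C1?

A: Its two ring neighbours each bear a hydrogen. One of them is joined to the ring carbon that carries a second benzene ring, which places that ring meta to C1. The methoxy group sits on the second ring, meta to the link between the rings.

B: Are any bonds of the methoxy group or of that link among those that change?

A: None of them. All the change lies in the chain from C1 to N9. The reaction as drawn is `COc1cccc(-c2ccc[c:1]([C:4](=O)[N:5]=[N+:7]=[N-:9])c2)c1>>COc1cccc(-c2ccc[c:1]([N:5]=[C:4]=O)c2)c1.[N:7]#[N:9]`.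

B: Compare the two ends for me. What does C1 carry in the product?

A: In the isocyanate `COc1cccc(-c2ccc[c:1]([N:5]=[C:4]=O)c2)c1`, C1 carries N5, and N5 carries C4. C1-C4 breaks and C1-N5 forms, which moves the aryl group from carbon to the neighbouring nitrogen.

B: What happens on the other side of N5?

A: N5-N7 breaks, and N7 departs with N9 as dinitrogen, `[N:7]#[N:9]`. As drawn, N7 carries a formal plus charge and N9 a formal minus charge, and dinitrogen has neither.

B: And the bonds that stay?

A: C4-N5, single as drawn in the azide, rises to a double bond. The carbonyl oxygen stays on C4, which completes the isocyanate group. N7-N9, double as drawn, becomes a triple bond.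

B: Then two bonds break and one forms, all in the same step. How high is its saddle point?

A: Energies are electronic, at B3LYP-D3(BJ)/def2-SVP; the barrier is counted from the minimum at the reactant end of the path; each number in a solvent rests on single points at the gas-phase geometries and is set against the gas phase; 0.5 kcal/mol or less counts as about the same. For this step the calculation finds a barrier of 41.0 kcal/mol in the gas phase.

B: In acetonitrile the conductor-like model lowers the barrier by 2.4 kcal/mol and SMD lowers it by 1.9 kcal/mol.

A: In toluene the conductor-like model lowers the barrier by 1.4 kcal/mol and SMD lowers it by 0.8 kcal/mol.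

B: In the conductor-like model the barrier comes out 1.0 kcal/mol lower in acetonitrile than in toluene.

A: Charges are IAO charges.

B: The labelled atoms are the ring carbon C1, the carbonyl carbon C4 and the azide nitrogens N5, N7 and N9; at them C1-C4 and N5-N7 break, C1-N5 forms, C4-N5 rises to a double bond and N7-N9 becomes a triple bond.

A: The labelled atoms bear 0.39 e less charge, whatever its sign, at the transition state than at the reactant end of the path. Of every 100 steps computed alike whose labelled atoms bear over 0.10 e less charge, signs aside, at the transition state, acetonitrile in the conductor-like model lowers the barrier in 31, leaves it about the same in 35 and raises it in 34: this step is one of the 31 with the lower barrier; in SMD acetonitrile lowers this step's barrier. On the same geometries the more reliable ωB97M-V/def2-TZVP gives this step a gas-phase barrier of 31.9 kcal/mol.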